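`COC(=O)[CH:9]=[N+:3]=[N-:5].COC(=O)C[C:1]#[CH:4]`

C9-C1 and N5-C4 are the two bonds to make in `COC(=O)[CH:9]=[N+:3]=[N-:5].COC(=O)C[C:1]#[CH:4]>>COC(=O)C[C:1]1=[CH:4][N:5]=[N:3][C@@H:9]1C(=O)OC`. As drawn, from left to right, this step is a 1,3-dipolar cycloaddition of a diazo compound to an alkyne.

On the left stands methyl diazoacetate, `COC(=O)[CH:9]=[N+:3]=[N-:5]`. Its C9 carries one hydrogen and a methyl ester group and is double-bonded to N3, which has the formal positive charge; N3 is double-bonded in turn to the end nitrogen N5, which has the formal negative charge. The partner is the terminal alkyne `[CH:4]#[C:1]CC(=O)OC`, with one hydrogen on C4 and, on C1, a methylene group that leads to a methyl ester group of its own. On the right stands one neutral molecule, `COC(=O)C[C:1]1=[CH:4][N:5]=[N:3][C@@H:9]1C(=O)OC`, built on a five-membered ring of C1, C4, N5, N3 and C9. The new bond C9-C1 joins the diazo carbon to the inner alkyne carbon, and the new bond N5-C4 joins the end nitrogen to the terminal alkyne carbon. No pair of atoms bonded on the left stands apart on the right. C9-N3 drops to a single bond, and C1-C4 drops to a double bond. The formal charges on N3 and N5 are gone. C9 now bears its hydrogen, its ester group, N3 and C1, and is drawn as a stereocentre.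

Electronic energies in the gas phase are used throughout; by reaction energy is meant the difference between the separate, relaxed molecules of the two sides; the two levels differ in how the energy is computed, not in the structures: the geometries are those of B3LYP-D3(BJ)/def2-SVP. At B3LYP-D3(BJ)/def2-SVP this step's reaction energy is -50.3 kcal/mol; at ωB97M-V/def2-TZVP it is -51.8 kcal/mol; the shift is -1.5 kcal/mol. For this class (479 counted steps), the shift has a median of -2.4 kcal/mol, eight of ten from -4.2 kcal/mol to -0.6 kcal/mol; among those counted, this step lies inside that span. For a further step in this class, take 2.4 kcal/mol off the value at B3LYP-D3(BJ)/def2-SVP, and the result estimates that step's reaction energy at ωB97M-V/def2-TZVP, allowing 1.8 kcal/mol, that span's farthest reach from its median; that margin is on the change of level alone. Applied to this step, the rule turns -50.3 kcal/mol into -52.7 kcal/mol (less 2.4 kcal/mol); at ωB97M-V/def2-TZVP the calculation gives -51.8 kcal/mol, a gap of 0.9 kcal/mol, inside the margin.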